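`O=[C:2]=[CH:1]Br.COC(=O)OC[CH:3]=[O:6]>>COC(=O)OC[C@@H:3]1[C@H:1](Br)[C:2](=O)[O:6]1`

`O=[C:2]=[CH:1]C(F)(F)F.COC(=O)OC[CH:3]=[O:6]>>COC(=O)OC[C@@H:3]1[C@H:1](C(F)(F)F)[C:2](=O)[O:6]1`

One class holds both reactions shown: taken from left to right as drawn, either one is a [2+2] cycloaddition of a ketene with a carbonyl compound to a beta-lactone.

In the bromo member and the trifluoromethyl member alike, the aldehyde on the left-hand side is one and the same molecule: C3 is its carbonyl carbon, O6 its carbonyl oxygen, and a methylene group next to C3 links it to a methyl carbonate. The other molecule on the left-hand side of each member is a ketene, in which C1 is doubly bonded to C2 and C2 is doubly bonded to an oxygen atom. Each right-hand side holds a single molecule, a beta-lactone with a four-membered ring. That ring runs from C1 through C2, O6 and C3 back to C1, and C2 is its lactone carbonyl carbon. Two bonds are new on the right-hand side of both members: C1-C3 forms, and C2-O6 forms. Two double bonds of the left-hand side are gone: C1-C2 drops to a single bond, and C3-O6 drops to a single bond. The one group that is changed stands on C1: a bromine atom in the bromo member, a trifluoromethyl group in the trifluoromethyl member. On the left-hand side this group sits on the ketene carbon C1, an atom whose bonds change. On the right-hand side it sits on the same atom, now a ring carbon bonded to C2 and C3. In the trifluoromethyl member, the group's own carbon is the atom bonded to C1, and its three fluorine atoms stand on that carbon.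

Structures are not part of the comparison: reactants and products are those optimised at B3LYP-D3(BJ)/def2-SVP for both levels; right-hand side less left-hand side, taken between the separate, relaxed molecules of the two sides: that is either member's reaction energy; neither the kind of energy nor the medium changes: each number is an electronic reaction energy in the gas phase; two reaction energies within 1.0 kcal/mol of each other are too close to call; otherwise the more negative one is named as the lower.

For the reaction energy at B3LYP-D3(BJ)/def2-SVP the calculation returns -36.2 kcal/mol for the bromo member and -32.4 kcal/mol for the trifluoromethyl member; the difference comes to 3.8 kcal/mol, and the lower value belongs to the bromo member.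

The bromo member's reaction energy at ωB97M-V/def2-TZVP amounts to -37.0 kcal/mol, the trifluoromethyl member's to -31.9 kcal/mol; the two differ by 5.1 kcal/mol, with the bromo member the lower.

The difference, the trifluoromethyl member's reaction energy less the bromo member's, is itself a reaction energy: that of a formal exchange, the trifluoromethyl member's reaction run forwards and the bromo member's run backwards.

From B3LYP-D3(BJ)/def2-SVP to ωB97M-V/def2-TZVP, -0.8 kcal/mol is the shift of the bromo member's reaction energy and +0.5 kcal/mol that of the trifluoromethyl member's; the difference reads +3.8 kcal/mol at B3LYP-D3(BJ)/def2-SVP and +5.1 kcal/mol at ωB97M-V/def2-TZVP and so changes by 1.3 kcal/mol.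

In this class, where 461 pairs of 357 reactions are counted, a reaction energy shifts by 0.8 kcal/mol in the median, a difference by 0.4 kcal/mol (sizes only); eight in ten differences change by 0.9 kcal/mol at most; of 393 pairs with a lower member at B3LYP-D3(BJ)/def2-SVP, that member is still the lower at ωB97M-V/def2-TZVP in 382, the other one in none, and the call is too close in 11; that count includes this pair.

If the pair is a new one of this class, take the difference as it stands at B3LYP-D3(BJ)/def2-SVP and use that value at ωB97M-V/def2-TZVP: eight pairs out of ten stay within 0.9 kcal/mol; of the 393 ranked pairs the ranking survives in 382; one reaction energy alone shifts by 0.8 kcal/mol in the median, at least double the 0.4 kcal/mol of a difference; whether either level is right in itself, these counts do not say.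

Held against that rule, this pair's difference changes by 1.3 kcal/mol, outside the rule's 0.9 kcal/mol; the ranking is the same both times: the bromo member lies lower at B3LYP-D3(BJ)/def2-SVP and at ωB97M-V/def2-TZVP.

How often such an estimate holds was counted on some computed cases of the class; for further cases it may hold less often.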